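Notes to self on one cycloaddition. Start with the drawn structures. The diene is `CC(=O)O/[CH:1]=[CH:6]\[CH:8]=[CH2:7]`: four carbons, C1, C6, C8 and C7, with an acetoxy group on C1 and a plain methylene end at C7. The other molecule is `O=C/[CH:9]=[CH:5]/Cl`: C9 carries the aldehyde group and C5 carries the chlorine. In the product `CC(=O)O[C@@H:1]1[CH:6]=[CH:8][CH2:7][C@H:5](Cl)[C@H:9]1C=O` C1-C9 is a new bond and C7-C5 is a new bond, so a cyclohexene ring closes, with the acetoxy, aldehyde and chloro groups on three neighbouring ring carbons. C8-C6 rises to a double bond, while C1-C6, C8-C7 and C9-C5 drop to single bonds. At the saddle point the reacting atoms form a ring of six atoms, endo, with the diene s-cis.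

What would one say before seeing any energy? The forecaster reasoned that the aldehyde group should pull electron density out of the double bond next to it and help the addition. It thought that the acetoxy group on the inner side of the cis double bond would distort the reactive shape of the diene. It reasoned that the chlorine on C5 would get in the way of the new bond there, and that its lone pairs would partly cancel the pull of the aldehyde. The barrier was expected to lie somewhat above that of an unsubstituted diene with an enal. For the reaction energy the forecaster argued that turning two pi bonds into two sigma bonds should release a lot of energy, and that three adjacent substituents would take something away from it.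

Convention for everything below: barriers are counted from the separated molecules; unless something else is named they are given in electronic energy, in the gas phase, at ωB97M-V/def2-TZVP//B3LYP-D3(BJ)/def2-SVP. With that fixed, the saddle point has a barrier in electronic energy above the separated molecules at ωB97M-V/def2-TZVP//B3LYP-D3(BJ)/def2-SVP in the gas phase that comes to 18.9 kcal/mol. The blind forecast of 20.0 kcal/mol for the barrier in electronic energy above the separated molecules at ωB97M-V/def2-TZVP//B3LYP-D3(BJ)/def2-SVP in the gas phase came out 1.1 kcal/mol too high, which counts as a hit. Across the whole step, the blind forecast of -36.0 kcal/mol for the reaction energy in electronic energy between the separate, relaxed molecules of the two sides at ωB97M-V/def2-TZVP//B3LYP-D3(BJ)/def2-SVP in the gas phase came out 9.8 kcal/mol too high.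

Now the kinds of energy. Zero-point energy is the vibrational energy a molecule keeps even in its lowest vibrational state. Including it, the calculation finds a barrier in electronic energy with zero-point energy above the separated molecules at ωB97M-V/def2-TZVP//B3LYP-D3(BJ)/def2-SVP in the gas phase that comes to 20.9 kcal/mol. The next kind is a barrier in enthalpy above the separated molecules at ωB97M-V/def2-TZVP//B3LYP-D3(BJ)/def2-SVP in the gas phase that comes to 19.8 kcal/mol. Then comes a barrier in free energy (harmonic, 1 atm) above the separated molecules at ωB97M-V/def2-TZVP//B3LYP-D3(BJ)/def2-SVP in the gas phase that comes to 35.4 kcal/mol. With the other treatment of low modes the same saddle point has a barrier in free energy (low modes after Grimme, 1 atm) above the separated molecules at ωB97M-V/def2-TZVP//B3LYP-D3(BJ)/def2-SVP in the gas phase that comes to 35.6 kcal/mol. At the other standard state it is a barrier in free energy (low modes after Grimme, 1 M) above the separated molecules at ωB97M-V/def2-TZVP//B3LYP-D3(BJ)/def2-SVP in the gas phase that comes to 33.7 kcal/mol.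

Same geometries, other levels: the barrier in electronic energy above the separated molecules in the gas phase, always with the saddle point and the minima on both sides as optimised at B3LYP-D3(BJ)/def2-SVP, comes to 10.9 kcal/mol at B3LYP-D3(BJ)/def2-SVP, 24.6 kcal/mol at B3LYP/6-31G(d), 15.3 kcal/mol at M06-2X/6-311+G(d,p), 9.4 kcal/mol at PBE0-D3(BJ)/def2-SVP and 18.9 kcal/mol at ωB97M-V/def2-TZVP. As a shift, set against B3LYP-D3(BJ)/def2-SVP, B3LYP/6-31G(d)//B3LYP-D3(BJ)/def2-SVP raises the barrier, counted from the separated molecules, by 13.7 kcal/mol, both in electronic energy in the gas phase. Solvent comes at the end of these notes: going from the gas phase to the SMD (solvation model based on density) continuum model of acetonitrile at B3LYP-D3(BJ)/def2-SVP, in electronic energy, raises the barrier, counted from the separated molecules, by 1.3 kcal/mol. For the second solvent, going from the gas phase to the SMD (solvation model based on density) continuum model of toluene at B3LYP-D3(BJ)/def2-SVP, in electronic energy, moves the barrier, counted from the separated molecules, by 0.9 kcal/mol, which counts as about the same.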